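Question: how high is the barrier, how long are the two forming bonds and where on the path does the saddle point lie when `CC[C:3]#[N+:1][O-:8]` adds to `CO/[CH:2]=[CH:6]/C#N` to give `CCC1=NO[C@H](C#N)[C@H]1OC`?

The forecaster could see the drawn structures, the list of bonds that change, and the level and medium asked for; it could see nothing that the calculation produced. From the drawings anyone can read the following. Partner A is `CC[C:3]#[N+:1][O-:8]`, which bears N1, C3 and O8, and partner B is `CO/[CH:2]=[CH:6]/C#N`, which bears C2 and C6. C3 carries an ethyl group and is drawn with a triple bond to N1, which is bonded to O8. C2 carries the methoxy group and C6 the cyano group. C3-C2 forms and O8-C6 forms, so a ring of five atoms closes in the product.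

The forecaster reasoned that the carbon-carbon bond would run further along than the carbon-oxygen bond, since it mistook the dipole carbon for the more nucleophilic end, which in a nitrile oxide is the oxygen. It reasoned that the methoxy group would draw electron density away from C2 and push it toward C6. The methoxy group was expected to keep the forming carbon-carbon distance somewhat long, and the cyano group was expected to let the carbon-oxygen bond stay longer still. The forecaster thought that the alkene would offer good orbital matching in both directions, so the barrier should come out below that of a plain alkene. It pictured a ring still open and an alkene hardly bent, and its guess for the saddle point was early.

Now the geometry. At the saddle point the reacting atoms form a ring of five atoms, and the vibrational analysis yields a single imaginary frequency of 488i cm-1. The optimised structure has C3-C2 measuring 2.04 Å at the transition state. On this carbon-carbon distance, the forecast of 2.15 Å for C3-C2 is 0.11 Å longer than the calculated value and counts as a hit. The second contact is found with O8-C6 measuring 2.32 Å. The forecast of 2.45 Å for O8-C6 is 0.13 Å longer than the calculated value and counts as a hit.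

How far have the bonds come? For what follows, the charges are IAO charges and the bond orders are of Wiberg's kind, in the IAO basis, at B3LYP-D3(BJ)/def2-SVP. In these terms, C3-C2 has covered 41% of the way to its product bond order at the transition state, and O8-C6 has covered 24% of the way to its product bond order. On average the two forming bonds stand at 33% of their change in bond order. As to the place of the saddle point on the path, the blind forecast that the transition state would be early holds: the saddle point is early.

What remains is the height. A word on convention: what follows is electronic energy at ωB97M-V/def2-TZVP on geometries from B3LYP-D3(BJ)/def2-SVP in the gas phase wherever nothing else is named, with each barrier counted from the complex of the two partners. The end of the path is reached with a -27.8 kcal/mol reaction energy in electronic energy between the minima at the two ends of the path at ωB97M-V/def2-TZVP//B3LYP-D3(BJ)/def2-SVP in the gas phase. With another functional the climb comes out as a barrier of 29.3 kcal/mol in electronic energy above the complex of the two partners at M06-2X/6-311+G(d,p)//B3LYP-D3(BJ)/def2-SVP in the gas phase. The reference calculation gives a barrier of 27.8 kcal/mol in electronic energy above the complex of the two partners at ωB97M-V/def2-TZVP//B3LYP-D3(BJ)/def2-SVP in the gas phase. Regarding that height, the blind forecast of 14.0 kcal/mol for the barrier in electronic energy above the complex of the two partners at ωB97M-V/def2-TZVP//B3LYP-D3(BJ)/def2-SVP in the gas phase lies 13.8 kcal/mol under the calculated value.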